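`COC(=O)C[C:2]#[N+:9][S-:5].C/[CH:4]=[CH:7]\C=O>>COC(=O)C[C:2]1=[N:9][S:5][C@@H:7](C=O)[C@H:4]1C`

`Fc1ccccc1[C:2]#[N+:9][S-:5].C/[CH:4]=[CH:7]\C=O>>C[C@@H:4]1[C:2](c2ccccc2F)=[N:9][S:5][C@@H:7]1C=O`

The two reactions drawn here belong to one class: read from left to right, each is a 1,3-dipolar cycloaddition of a nitrile sulfide to an alkene.

Same in both: the alkene partner, an unsaturated aldehyde, drawn with its methyl group and its aldehyde group cis across the C4-C7 double bond. C4 carries the methyl group, C7 the aldehyde group. Also the same: the three-atom unit of the nitrile sulfide, with C2 triply bonded to N9, a formal plus charge on N9 and a formal minus charge on S5. The bond changes are shared too, noted once here: C2-C4 forms and S5-C7 forms. C4-C7 drops to a single bond, and C2-N9 goes from triple as drawn to double. Nothing is lost: every atom of both molecules ends up in the product.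

What differs is the one group on C2. In the (methoxycarbonyl)methyl member it is a methylene carrying a methyl ester; in the 2-fluorophenyl member it is a benzene ring joined to C2 through one ring carbon, with fluorine on the neighbouring ring carbon. Note to self: the varied group sits directly on C2, an atom that gains a bond.

Each product is a five-membered ring of three carbons, one nitrogen and one sulfur. In it C2 keeps the varied group and has its double bond to N9, S5 is bonded to N9 and C7, and C4 and C7 are stereocentres as drawn.

A gap is called only where it is larger than 1.0 kcal/mol; the zero of both barriers is the separated molecules; each structure is the one optimised at B3LYP-D3(BJ)/def2-SVP, whatever the level of its energy; all barriers here are electronic energies in the gas phase.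

The (methoxycarbonyl)methyl member comes to a barrier of 11.4 kcal/mol at B3LYP/def2-SVP, the 2-fluorophenyl member to one of 12.8 kcal/mol; the gap is 1.4 kcal/mol, and the lower barrier is the (methoxycarbonyl)methyl member's.

At B3LYP-D3(BJ)/def2-SVP one finds a barrier of 2.2 kcal/mol for the (methoxycarbonyl)methyl member and of 2.5 kcal/mol for the 2-fluorophenyl member; the gap, 0.3 kcal/mol, is too close to call.

Set against B3LYP/def2-SVP, B3LYP-D3(BJ)/def2-SVP moves the (methoxycarbonyl)methyl member's barrier by -9.2 kcal/mol and the 2-fluorophenyl member's by -10.3 kcal/mol; the 2-fluorophenyl member's barrier less the (methoxycarbonyl)methyl member's makes a gap of +1.4 kcal/mol before the change and of +0.3 kcal/mol after, a move of 1.1 kcal/mol.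

Across 522 counted pairs of 364 reactions in this class, a single barrier moves by a median of 9.3 kcal/mol, the gap of a pair by a median of 0.6 kcal/mol, signs left aside; eight of ten gaps keep within 1.8 kcal/mol; counted over the 317 pairs whose gap is called at B3LYP/def2-SVP: the same order at B3LYP-D3(BJ)/def2-SVP in 227, the other order in 8, too close to call in 82; this pair is among those counted.

For a further pair of this class, take the gap at B3LYP/def2-SVP as the estimate of the gap at B3LYP-D3(BJ)/def2-SVP, usually to within 1.8 kcal/mol; a single barrier is another matter: its median move, 9.3 kcal/mol, is at least twice the gap's, 0.6 kcal/mol; none of these numbers says how accurate either level is.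

Worked on this pair: a move of 1.1 kcal/mol, within the 1.8 kcal/mol that eight of ten keep; the order of the two is called at B3LYP/def2-SVP and too close to call at B3LYP-D3(BJ)/def2-SVP.

How often such an estimate holds was counted on some computed cases of the class; for further cases it may hold less often.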